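Look at the reacting atoms as drawn, before anything else: `C1CC1[N+:7](=[CH2:3])[O-:8].FC(F)(F)[C:9]1=[CH:6]CCC1>>FC(F)(F)[C@@:9]12CCC[C@@H:6]1[O:8][N:7](C1CC1)[CH2:3]2`. What sits on them? C3 is a methylene end, double-bonded to N7, and N7 also carries O8, with a formal positive charge on N7 and a formal negative charge on O8. In the other partner, C9 and C6 are the two ends of a double bond in a five-membered ring. C9 bears the trifluoromethyl group, and C6 bears one hydrogen. Which bonds must form? C3-C9 and O8-C6, and a new ring of five atoms closes through N7, C3, C9, C6 and O8. C3-N7 drops to a single bond, and so does C9-C6.

Now, what has been changed? The cyclopropyl member starts from `[CH2:3]=[N+:7]([O-:8])C1CC1`, and the ethyl member starts from `[CH2:3]=[N+:7]([O-:8])CC`. Both meet the same partner, `FC(F)(F)C1=CCCC1`. The group that varies stands on N7. N7 forms neither new bond, but it is joined to C3 and to O8, and each of those does form one. You are therefore changing a group next to the atoms that react.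

What would you predict from the drawing alone? The forecaster reasoned that the bent bonds of the cyclopropyl ring would donate mildly into the dipole. It expected that donation to help the dipole interact with an alkene carrying the trifluoromethyl group. The forecaster judged that the help would stay weak because the donation would enter at N7 and would miss C3. It reasoned that conjugation would also steady the cyclopropyl reactant and offset part of the gain. The two groups should be of like size near N7. The forecaster concluded that the two barriers would be very close.

Unless something else is named, an energy here is an electronic energy at ωB97M-V/def2-TZVP on geometries from B3LYP-D3(BJ)/def2-SVP in the gas phase and a barrier is counted from the separated molecules. Now the two barriers: the blind forecast that the two barriers would come out about the same does not hold: the barrier in electronic energy above the separated molecules at ωB97M-V/def2-TZVP//B3LYP-D3(BJ)/def2-SVP in the gas phase for the ethyl member, 6.8 kcal/mol, is lower than that for the cyclopropyl member, 8.1 kcal/mol. The blind forecast of 0.4 kcal/mol for the gap between the two barriers in electronic energy above the separated molecules at ωB97M-V/def2-TZVP//B3LYP-D3(BJ)/def2-SVP in the gas phase came out 0.9 kcal/mol too small. The barrier in electronic energy above the separated molecules at ωB97M-V/def2-TZVP//B3LYP-D3(BJ)/def2-SVP in the gas phase of the cyclopropyl member lies 1.3 kcal/mol above that of the ethyl member.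

So what do the two transition states look like? By bond order is meant the Wiberg bond order in the IAO basis, at B3LYP-D3(BJ)/def2-SVP. N7 stands between C3 and O8, so both new bonds are of interest. How far has each come in the cyclopropyl member? C3-C9 and O8-C6 are about equally far along at the transition state of the cyclopropyl member. And in the ethyl member? O8-C6 and C3-C9 are about equally far along at the transition state of the ethyl member. Set the two members side by side and the two members are about the same in the mean share of their change in bond order that the two forming bonds have made, the share of its change in bond order that C3-C9 has made, the share of its change in bond order that O8-C6 has made and the synchronicity, all at the transition state.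

Where do the saddle points sit on the path? The transition state is early in both members. And where does the step end? The reaction energy in electronic energy between the separate, relaxed molecules of the two sides at ωB97M-V/def2-TZVP//B3LYP-D3(BJ)/def2-SVP in the gas phase for the ethyl member, -39.4 kcal/mol, and that for the cyclopropyl member, -39.6 kcal/mol, are about the same.

Last, take the energies from the method that produced the geometries: the barrier in electronic energy above the separated molecules at B3LYP-D3(BJ)/def2-SVP in the gas phase for the ethyl member, 0.9 kcal/mol, is lower than that for the cyclopropyl member, 2.5 kcal/mol.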